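`[CH2:5]=[CH:3][CH:9]=[O:7].Clc1ccc([CH:1]=[CH2:4])cc1`

The ring of atoms in which the bonds change has six members at the saddle point, C5, C3, C9, O7, C1 and C4, and its shape there is endo; the step as drawn is `[CH2:5]=[CH:3][CH:9]=[O:7].Clc1ccc([CH:1]=[CH2:4])cc1>>Clc1ccc([C@H:1]2[O:7][CH:9]=[CH:3][CH2:5][CH2:4]2)cc1`. The step drawn here, read from left to right, is a hetero-Diels-Alder reaction of a heterodiene with an alkene.

What has to be known before any energy can mean anything? Which bonds are at stake. In the heterodiene `[CH2:5]=[CH:3][CH:9]=[O:7]`, C5 is the methylene end of the carbon-carbon double bond, C3 is bonded to it, and C9 carries the oxygen O7. In the alkene `[CH2:4]=[CH:1]c1ccc(Cl)cc1`, C4 is the methylene end and C1 is the carbon joined to the chlorinated benzene ring. Two bonds form, C5-C4 and O7-C1. C5-C3 drops to a single bond, C9-O7 drops to a single bond, and C4-C1 drops to a single bond, while C3-C9 rises to a double bond. The product is `Clc1ccc([C@@H:1]2[CH2:4][CH2:5][CH:3]=[CH:9][O:7]2)cc1`, with O7 now bonded to both C1 and C9.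

Where does the barrier come from, then? The saddle point and the minima on both sides were optimised at B3LYP-D3(BJ)/def2-SVP, and every other level enters as a single point on those geometries. A barrier is always a barrier at some level, and three questions stand open. What does each other level give for the barrier? What does each give for the reaction energy? And how far does each barrier stand from the one at the geometry's own level?

Unless the sentence names something else, read every energy as electronic energy at B3LYP-D3(BJ)/def2-SVP in the gas phase and every barrier as measured from the separated molecules. The reference number for this step is an 11.9 kcal/mol barrier in electronic energy above the separated molecules at B3LYP-D3(BJ)/def2-SVP in the gas phase. The single points open with a 20.8 kcal/mol barrier in electronic energy above the separated molecules at B3LYP/def2-SVP//B3LYP-D3(BJ)/def2-SVP in the gas phase. A different name comes next, and it brings a 19.1 kcal/mol barrier in electronic energy above the separated molecules at M06-2X/def2-TZVP//B3LYP-D3(BJ)/def2-SVP in the gas phase. Two single points remain, and they differ in basis set alone. One stands at a 16.2 kcal/mol barrier in electronic energy above the separated molecules at ωB97X-D/def2-SVP//B3LYP-D3(BJ)/def2-SVP in the gas phase. The other stands at a 20.1 kcal/mol barrier in electronic energy above the separated molecules at ωB97X-D/def2-TZVP//B3LYP-D3(BJ)/def2-SVP in the gas phase.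

Now the reaction energies, in the same order. The reference value is a -30.3 kcal/mol reaction energy in electronic energy between the separate, relaxed molecules of the two sides at B3LYP-D3(BJ)/def2-SVP in the gas phase. The single points open with a -24.2 kcal/mol reaction energy in electronic energy between the separate, relaxed molecules of the two sides at B3LYP/def2-SVP//B3LYP-D3(BJ)/def2-SVP in the gas phase. Next comes a -31.2 kcal/mol reaction energy in electronic energy between the separate, relaxed molecules of the two sides at M06-2X/def2-TZVP//B3LYP-D3(BJ)/def2-SVP in the gas phase. The remaining pair consists of a -36.5 kcal/mol reaction energy in electronic energy between the separate, relaxed molecules of the two sides at ωB97X-D/def2-SVP//B3LYP-D3(BJ)/def2-SVP in the gas phase and a -29.6 kcal/mol reaction energy in electronic energy between the separate, relaxed molecules of the two sides at ωB97X-D/def2-TZVP//B3LYP-D3(BJ)/def2-SVP in the gas phase.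

That leaves the distances from the reference barrier. What does the dispersion term contribute? Here the answer is plain: at B3LYP-D3(BJ)/def2-SVP, in electronic energy, the D3(BJ) dispersion term lowers the barrier, counted from the separated molecules, by 8.9 kcal/mol. Next, going from B3LYP-D3(BJ)/def2-SVP to M06-2X/def2-TZVP//B3LYP-D3(BJ)/def2-SVP, in electronic energy in the gas phase, raises the barrier, counted from the separated molecules, by 7.2 kcal/mol. Within the remaining pair, going from B3LYP-D3(BJ)/def2-SVP to ωB97X-D/def2-SVP//B3LYP-D3(BJ)/def2-SVP, in electronic energy in the gas phase, raises the barrier, counted from the separated molecules, by 4.3 kcal/mol. And for the last single point, going from B3LYP-D3(BJ)/def2-SVP to ωB97X-D/def2-TZVP//B3LYP-D3(BJ)/def2-SVP, in electronic energy in the gas phase, raises the barrier, counted from the separated molecules, by 8.2 kcal/mol.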